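The reactant `C=[C:9](CC)[C:6](=[O:2])[NH:1]N` carries three groups on the alkene carbon C9: a terminal methylene group through the double bond, an ethyl group, and the carbonyl carbon C6. C6 is double-bonded to O2 and single-bonded to N1, and N1 bears one hydrogen and the outer amino nitrogen of the hydrazide. The products are `[O+:2]#[C-:6]` and `C=[C:9](CC)[NH:1]N`. Setting the two sides next to each other gives the list of changes. N1-C9 forms. C6-C9 breaks, and N1-C6 breaks. C6 keeps O2 as its only neighbour, and N1 sits directly on the alkene carbon in the product. The three reacting atoms N1, C6 and C9 make up a three-membered ring at the transition state.

What would one expect of this triangle from the structures alone? The forecaster pictured a shift of nitrogen from one carbon to its neighbour, coupled to the loss of a diatomic molecule. It reasoned that N1 would have to give up its conjugation with the carbonyl group. It reasoned further that N1 would have to attack a carbon that is trigonal and part of a conjugated alkene. The forecaster thought that the outer nitrogen would help only a little by feeding electron density into N1. The forecaster assumed that the ethyl group would leave the picture unchanged. The forecaster concluded that all of this should cost a great deal of energy. For the geometry, the forecaster expected the amide bond from N1 to C6 to be stretched and the new bond from N1 to C9 to be still long. The forecaster judged that the breaking nitrogen-carbon bond would have lost a greater share of its order than the forming one would have gained.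

For the geometry of the triangle the calculation gives 1.78 Å for N1-C9 and 1.88 Å for C6-C9 and 1.55 Å for N1-C6 at the transition state. On the forming bond: the forecast of 1.95 Å for N1-C9 was 0.17 Å too long. On the breaking bond to nitrogen: the forecast of 1.75 Å for N1-C6 was 0.20 Å too long.

Distances alone leave open how far each bond has changed, and for that question by bond order is meant the Wiberg bond order in the IAO basis, by charge the IAO charge, at B3LYP-D3(BJ)/def2-SVP on the data set's geometries. The calculation finds an N1-C9 bond order of 0.57 at the transition state and a C6-C9 bond order of 0.49. As shares of the whole change, N1-C9 has made 51% of its change in bond order, and C6-C9 has made 48% of its change in bond order. On these two bonds at C9: N1-C9 and C6-C9 are about equally far along at the transition state. For the third side of the triangle, N1-C6 has made 28% of its change in bond order at the transition state. On the two bonds at nitrogen: the blind forecast that N1-C6 would be further along than N1-C9 at the transition state has the numbers leaning against it: they put N1-C9 ahead, though not by enough on every measure for a firm call. Over the whole triangle, on average the three forming and breaking bonds stand at 42% of their change in bond order at the transition state, and the saddle point is central.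

The remaining question is how high this saddle point stands. Here energies are given in electronic energy at B3LYP-D3/TZVP in the gas phase, unless something else is named, and a barrier is counted from the reactant as the data set optimised it on its own. The RGD1 data set gives the energies, at B3LYP-D3/TZVP; ours, on the set's geometries, are the bond orders and charges, at B3LYP-D3(BJ)/def2-SVP; the set assigned the saddle point to this reaction with a trained classifier, and it reports no path followed from it at a DFT level. The calculation gives a barrier of 97.5 kcal/mol in electronic energy at B3LYP-D3/TZVP in the gas phase (above the reactant as the data set optimised it on its own). On this height: the blind forecast of 72.0 kcal/mol for the barrier in electronic energy at B3LYP-D3/TZVP in the gas phase (above the reactant as the data set optimised it on its own) was 25.5 kcal/mol too low. For the two sides of the reaction the calculation gives a 24.9 kcal/mol reaction energy in electronic energy at B3LYP-D3/TZVP in the gas phase (between the molecules of the two sides, each as the data set optimised it on its own). For the back reaction, in which the two product molecules combine, the calculation gives a reverse barrier of 72.6 kcal/mol in electronic energy at B3LYP-D3/TZVP in the gas phase (above the separate products, each as the data set optimised it on its own).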